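Available to the forecaster were the structures, the bonds that change, the level and the medium; hidden from it was every number of the calculation. The step as drawn is `CC[C:5]#[N+:3][CH2-:2].Br[C:9]#[CH:1]>>CC[C:5]1=[N:3][CH2:2][C:9](Br)=[CH:1]1`. The step drawn here, read from left to right, is a 1,3-dipolar cycloaddition of a nitrile ylide to an alkyne. Partner A is `[CH2-:2][N+:3]#[C:5]CC`, which bears C2, N3 and C5, and partner B is `[CH:1]#[C:9]Br`, which bears C1 and C9. In partner A, N3 links the methylene end C2 to C5, and C5 bears the ethyl group. As drawn, N3 carries the formal positive charge and C2 the formal negative one. Partner B has bromine on C9 and a hydrogen on C1. Two bonds form, C5-C1 and C2-C9. The product is a five-membered ring that bears the ethyl group and the bromine.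

The forecaster reasoned that partner A would have a high-lying filled orbital concentrated on C2, a premise that is probably mistaken, since in a bent nitrile ylide that orbital lies on both ends and is usually larger on the nitrile carbon, here C5. On that premise, it expected electron flow from C2 into the empty orbital of partner B. The bromine on C9 was expected to polarize the triple bond and to lower that empty orbital, which should make C9 the better acceptor. The forecaster expected a low barrier from the complex because it judged partner A electron-rich and partner B activated. On the same premise, C2-C9 should be the shorter new contact at the transition state since it would carry the main interaction, and C5-C1 should still be long. The forecaster argued that partner A would be bent already and that the step would be strongly exothermic. It concluded that the transition state would be early, with both new bonds still distant from their final lengths.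

The optimised saddle point has C5-C1 at 2.55 Å at the transition state. The forecast of 2.65 Å for C5-C1 was 0.10 Å too long, which counts as a hit. The other new contact appears in the same structure with C2-C9 at 2.52 Å. The forecast of 2.25 Å for C2-C9 was 0.27 Å too short. For scale, the finished ring has C5-C1 at 1.48 Å at the product end of the path and C2-C9 at 1.50 Å.

How far have the bonds come? Charges are IAO charges and bond orders are Wiberg bond orders in the IAO basis, at B3LYP-D3(BJ)/def2-SVP. The saddle point carries C5-C1 with a bond order of 0.18 at the transition state and C2-C9 with a bond order of 0.18. The bonds of the two partners stand there with C1-C9 with a bond order of 2.66 and C2-N3 with a bond order of 1.49. C5-C1 stands at 15% of its change in bond order, and C2-C9 stands at 18% of its change in bond order. On average the two forming bonds stand at 16% of their change in bond order. At the transition state, C2-C9 and C5-C1 are about equally far along, and the structure has a synchronicity of 0.92 at the transition state. Along the path the bonds change in one stage. The blind forecast that the transition state would be early holds: the transition state is early.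

The frontier levels of the two partners include the HOMO of partner A at -5.3 eV at B3LYP-D3(BJ)/def2-SVP and the LUMO of partner B at 0.0 eV at B3LYP-D3(BJ)/def2-SVP. The gap from the HOMO of partner A to the LUMO of partner B at B3LYP-D3(BJ)/def2-SVP, 5.3 eV, is smaller than the gap from the HOMO of partner B to the LUMO of partner A at B3LYP-D3(BJ)/def2-SVP, 7.3 eV. As for charge, partner A has given up 0.14 e of charge at the transition state, and partner B has taken up 0.14 e of charge at the transition state.

Energies enter at this point. Unless the sentence names something else, read every energy as electronic energy at ωB97M-V/def2-TZVP on geometries from B3LYP-D3(BJ)/def2-SVP in the gas phase and every barrier as measured from the complex of the two partners. Splitting the saddle point into its parts, the 7.1 kcal/mol of electronic energy to distort partner A, the 7.2 kcal/mol of electronic energy to distort partner B and the electronic interaction energy of -10.2 kcal/mol between them add up to the barrier of 4.1 kcal/mol in electronic energy above the separated molecules at B3LYP-D3(BJ)/def2-SVP in the gas phase. The whole step comes out with a -99.9 kcal/mol reaction energy in electronic energy between the minima at the two ends of the path at ωB97M-V/def2-TZVP//B3LYP-D3(BJ)/def2-SVP in the gas phase. The computed height of the saddle point is a 10.6 kcal/mol barrier in electronic energy above the complex of the two partners at ωB97M-V/def2-TZVP//B3LYP-D3(BJ)/def2-SVP in the gas phase. The blind forecast of 8.5 kcal/mol for the barrier in electronic energy above the complex of the two partners at ωB97M-V/def2-TZVP//B3LYP-D3(BJ)/def2-SVP in the gas phase was 2.1 kcal/mol too low.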